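`C/[N:8]=[N+:2](\C)[N-:1]C(=O)C(F)(F)F.C1C[CH:3]=[CH:5]O1`

Which bonds between N8, N2, N1, C3 and C5 have to be made and broken in `C/[N:8]=[N+:2](\C)[N-:1]C(=O)C(F)(F)F.C1C[CH:3]=[CH:5]O1>>C[N:8]1[N:2](C)[N:1](C(=O)C(F)(F)F)[C@H:3]2CCO[C@@H:5]12`?

The step drawn here, read from left to right, is a 1,3-dipolar cycloaddition of an azimine to an alkene.

Two bonds form: N8-C5 and N1-C3. N8-N2 drops to a single bond, and C5-C3 drops to a single bond. No bond in this step breaks outright.

What does the azimine bring to these changes? Its three nitrogens stand in a chain, with N2 in the middle and N8 and N1 at the ends. N8 carries a methyl group and is joined to N2 by the double bond. N2 carries the other methyl group and the formal positive charge. N1 carries the formal negative charge and a trifluoroacetyl group, attached through its carbonyl carbon.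

What does the alkene bring? It is a five-membered ring of four carbons and one oxygen, and its one double bond is C5-C3. C5 is bonded to the ring oxygen and bears one hydrogen. C3 is bonded to a ring methylene group and also bears one hydrogen. A second methylene group links that one to the oxygen.

Which end of the azimine goes to which carbon? N8, with its methyl group, bonds to C5, the carbon on the ring oxygen. N1, with its trifluoroacetyl group, bonds to C3, the carbon on the ring methylene.

What is new in the product? A five-membered ring of three nitrogens and two carbons now shares C3-C5 with the oxygen ring. The product carries no formal charge, and C3 and C5 are drawn as stereocentres.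

Geometries from B3LYP-D3(BJ)/def2-SVP; on them electronic energies in the gas phase, barriers from the separated molecules.

11.6 kcal/mol at B3LYP/def2-SVP, 2.2 kcal/mol at B3LYP-D3(BJ)/def2-SVP: this step's barrier moves by -9.4 kcal/mol between the two.

Over 162 steps of the class, computed alike, that change has a median of -10.3 kcal/mol; its middle eight tenths run from -11.6 kcal/mol to -8.5 kcal/mol: this step lies inside that span.

What to allow for on a next step of this class computed alike: 1.8 kcal/mol around the barrier at B3LYP/def2-SVP with the class's median added, as in eight of ten or more of these steps.

For this step too the sum came within the allowance: 1.3 kcal/mol, 0.9 kcal/mol from its barrier at B3LYP-D3(BJ)/def2-SVP; without the median added the miss is 9.4 kcal/mol; this step is one of the 162 steps counted. This step's barrier is better taken from ωB97M-V/def2-TZVP, which on the same geometries gives 11.7 kcal/mol.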